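Look at the ring as drawn: `CO[C:4]1=[C:11](C)[CH2:10][CH:7]=[CH:5][CH2:6]1`. It is a six-membered ring with double bonds C4-C11 and C5-C7. The two hydrogens that leave are H6 on C6 and H10 on C10. C4 carries the methoxy group and is bonded to C6. C11 carries a methyl group and is bonded to C10. The propyl member, `CCC[C:4]1=[C:11](C)[CH2:10][CH:7]=[CH:5][CH2:6]1`, has a propyl group on C4 and differs nowhere else. The changed group sits next door to C6, a carbon that loses a hydrogen. The reaction of the methoxy member is `CO[C:4]1=[C:11](C)[CH2:10][CH:7]=[CH:5][CH2:6]1>>CO[c:4]1[c:11](C)[cH:10][cH:7][cH:5][cH:6]1.[H][H]`. C6-H6 and H10-C10 break, H10-H6 forms, and the ring ends as a benzene ring.

The forecaster reasoned that neither group touched these bonds and that any effect had to travel through the pi system of the ring. It reasoned that the lone pair on the methoxy oxygen would steady the C4-C11 double bond in the reactant. That help should partly fade at the transition state, with the electrons spread over the whole ring. The reactant should then gain more than the transition state. The forecaster thought the propyl group would disturb both almost equally. The forecaster concluded that the propyl member would have the lower barrier, and it guessed a figure for the gap.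

The level is ωB97M-V/def2-TZVP//B3LYP-D3(BJ)/def2-SVP in the gas phase and the energies are given in electronic energy, unless something else is named; a barrier is counted from the reactant at its lowest located minimum. On the ranking of the two members, the blind forecast that the propyl member would have the lower barrier holds: the barrier in electronic energy above the reactant at its lowest located minimum at ωB97M-V/def2-TZVP//B3LYP-D3(BJ)/def2-SVP in the gas phase for the propyl member, 49.0 kcal/mol, is lower than that for the methoxy member, 51.4 kcal/mol. The blind forecast of 1.2 kcal/mol for the gap by which the propyl member would lie below the other, both barriers taken in electronic energy above the reactant at its lowest located minimum at ωB97M-V/def2-TZVP//B3LYP-D3(BJ)/def2-SVP in the gas phase, came out 1.2 kcal/mol too small, which counts as a hit. With the change on C4, the barrier in electronic energy above the reactant at its lowest located minimum at ωB97M-V/def2-TZVP//B3LYP-D3(BJ)/def2-SVP in the gas phase of the methoxy member lies 2.4 kcal/mol above that of the propyl member.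

What do the two transition states look like? The charges are IAO charges and the bond orders are of Wiberg's kind, in the IAO basis, at B3LYP-D3(BJ)/def2-SVP. The group on C4 stands beside C6. The bond to ask about is C6-H6, then H10-C10. At the transition state of the propyl member, C6-H6 and H10-C10 are about equally far along, and H10-C10 and C6-H6 are about equally far along at the transition state of the methoxy member. The transition state is central in both members. Beyond these, the hydrogens and the carbon that holds H10 can be compared. The two members are about the same in the mean share of their change in bond order that the three forming and breaking bonds have made, the charge on H10, the charge on C10, the charge on H6 and the synchronicity, all at the transition state.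

Where the step ends is the next question. At the close of the step, the reaction energy in electronic energy between the separate, relaxed molecules of the two sides at ωB97M-V/def2-TZVP//B3LYP-D3(BJ)/def2-SVP in the gas phase for the propyl member, 0.7 kcal/mol, is higher than that for the methoxy member, -0.7 kcal/mol. For a second pair of barriers, the barrier in electronic energy above the reactant at its lowest located minimum at B3LYP-D3(BJ)/def2-SVP in the gas phase for the propyl member, 45.3 kcal/mol, is lower than that for the methoxy member, 47.6 kcal/mol.

That leaves C6 itself, the neighbour of the changed carbon. The charge on C6 at the transition state of the propyl member, -0.16 e, is more positive than that at the transition state of the methoxy member, -0.20 e. Does the charge on C6 at the transition state go along with the barrier here?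

In this pair the lower barrier in electronic energy above the reactant at its lowest located minimum at ωB97M-V/def2-TZVP//B3LYP-D3(BJ)/def2-SVP in the gas phase goes with the less negative charge on C6 at the transition state.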